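Both reactions start from the same thioketone, `CC1(C)CC(C)(C)C1=S`, a four-membered carbon ring with four methyl groups and a carbon-sulfur double bond. In both, this ring meets a diene with the same four-carbon chain, and the two reactions run as `C/[CH:8]=[CH:3]/[CH:2]=[CH2:9].CC1(C)CC(C)(C)[C:5]1=[S:4]>>CC1(C)CC(C)(C)[C:5]12[CH2:9][CH:2]=[CH:3][C@@H:8](C)[S:4]2` for the methyl member and `N#C/[CH:8]=[CH:3]/[CH:2]=[CH2:9].CC1(C)CC(C)(C)[C:5]1=[S:4]>>CC1(C)CC(C)(C)[C:5]12[CH2:9][CH:2]=[CH:3][C@@H:8](C#N)[S:4]2` for the cyano member. The atoms that react carry the same labels in both. C9-C5 forms, C8-S4 forms, C5-S4 drops to a single bond, C9-C2 drops to a single bond, C3-C8 drops to a single bond, and C2-C3 rises to a double bond. The product holds a six-membered ring with one sulfur atom in it.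

One thing differs: the group on C8, methyl in one diene and cyano in the other. C8 is itself an atom that gains a bond, so the change sits directly on a reacting atom, at the other end of the chain from C9.

What has to be known? How high is each barrier? What charge do the reacting atoms carry at each transition state? Where does each reaction end?

The barriers come first, and a barrier means nothing until its terms are fixed: here the level is ωB97M-V/def2-TZVP//B3LYP-D3(BJ)/def2-SVP in the gas phase, energies are told in electronic energy and a barrier is measured from the separated molecules, save where something else is named. In the calculation, from the cyano member to the methyl member the barrier in electronic energy above the separated molecules at ωB97M-V/def2-TZVP//B3LYP-D3(BJ)/def2-SVP in the gas phase goes down by 2.8 kcal/mol, from 21.7 kcal/mol to 18.9 kcal/mol. Is that difference tied to one method? Taken at the geometry's own level, the barrier in electronic energy above the separated molecules at B3LYP-D3(BJ)/def2-SVP in the gas phase for the cyano member, 15.3 kcal/mol, is higher than that for the methyl member, 12.7 kcal/mol.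

Now the transition states, and again the terms need fixing: by bond order is meant the Wiberg bond order in the IAO basis, by charge the IAO charge, at B3LYP-D3(BJ)/def2-SVP. How far along the path does each one lie? For these two, the transition state is early in both members. A careful reader also wants the bonds and the central carbon checked, and the calculation finds that the two members are about the same in the mean share of their change in bond order that the two forming bonds have made, the charge on C5 and the synchronicity, all at the transition state.

The changed group stands on C8. The bond to ask about is therefore C8-S4, one atom at a time. What charge does C8 carry? Here the charge on C8 at the transition state of the methyl member, -0.07 e, is more positive than that at the transition state of the cyano member, -0.15 e. And its partner S4, at the other end of that new bond? In the computed structures, the charge on S4 at the transition state of the cyano member, -0.08 e, is more positive than that at the transition state of the methyl member, -0.12 e.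

The other new bond, C9-C5, remains, and C9 is the atom with a charge to compare. The methyl member shows -0.26 e on C9 at the transition state of the methyl member, and the cyano member shows -0.24 e on C9 at the transition state of the cyano member.

Where does each reaction end? Between the two sides of the step, the reaction energy in electronic energy between the separate, relaxed molecules of the two sides at ωB97M-V/def2-TZVP//B3LYP-D3(BJ)/def2-SVP in the gas phase for the methyl member, -31.8 kcal/mol, is lower than that for the cyano member, -29.2 kcal/mol.

Does the barrier go along with the charge on S4?

In this pair the lower barrier in electronic energy above the separated molecules at ωB97M-V/def2-TZVP//B3LYP-D3(BJ)/def2-SVP in the gas phase goes with the more negative charge on S4 at the transition state.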